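The reactant `C[C:4](C)=[N:2][N:8]=[CH2:3]` is an open chain of two carbon-nitrogen double bonds joined through the nitrogen-nitrogen single bond N2-N8. C4 carries two methyl groups and is doubly bonded to N2. C3 is an unsubstituted methylene end, doubly bonded to N8. In the product `C[C:4]1(C)[N+:8]([CH2-:3])=[N:2]1` the atoms C4, N2 and N8 make up a small ring. The drawing places a positive formal charge on N8 and a negative one on the exocyclic C3.

Reading one drawing against the other, C4-N8 forms, and this closes the ring. C4-N2 drops to a single bond, and C3-N8 drops to a single bond as drawn, while the link between the two nitrogen atoms is drawn double in the product. At the saddle point the reacting atoms form a ring of three atoms. Both methyl groups stay on C4 throughout, and no atom leaves the molecule.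

The saddle point and the minima on both sides were optimised at B3LYP-D3(BJ)/def2-SVP; every other level enters as a single point on those geometries. Two questions are open. How high is the barrier at the level of the geometries? How does that number move when the level is changed?

On the convention, what follows is electronic energy at B3LYP-D3(BJ)/def2-SVP in the gas phase wherever nothing else is named, with each barrier counted from the minimum at the reactant end of the path. For this ring closure the calculation gives a barrier of 53.8 kcal/mol in electronic energy above the minimum at the reactant end of the path at B3LYP-D3(BJ)/def2-SVP in the gas phase. With the dispersion term left out, the calculation gives a barrier of 53.6 kcal/mol in electronic energy above the minimum at the reactant end of the path at B3LYP/def2-SVP//B3LYP-D3(BJ)/def2-SVP in the gas phase. The third level in the set yields a barrier of 55.0 kcal/mol in electronic energy above the minimum at the reactant end of the path at ωB97M-V/def2-TZVP//B3LYP-D3(BJ)/def2-SVP in the gas phase.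

The reaction energies come next. The level of the geometries gives a 35.6 kcal/mol reaction energy in electronic energy between the minima at the two ends of the path at B3LYP-D3(BJ)/def2-SVP in the gas phase. The calculation then gives a 35.8 kcal/mol reaction energy in electronic energy between the minima at the two ends of the path at B3LYP/def2-SVP//B3LYP-D3(BJ)/def2-SVP in the gas phase. The remaining level gives a 37.5 kcal/mol reaction energy in electronic energy between the minima at the two ends of the path at ωB97M-V/def2-TZVP//B3LYP-D3(BJ)/def2-SVP in the gas phase.

What remains are the shifts against the level of the geometries, in that order of levels. According to the calculation, at B3LYP-D3(BJ)/def2-SVP, in electronic energy, the D3(BJ) dispersion term moves the barrier, counted from the minimum at the reactant end of the path, by 0.3 kcal/mol, which counts as about the same. For the other level the calculation finds that, in electronic energy in the gas phase, the change from B3LYP-D3(BJ)/def2-SVP to ωB97M-V/def2-TZVP//B3LYP-D3(BJ)/def2-SVP raises the barrier, counted from the minimum at the reactant end of the path, by 1.1 kcal/mol.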